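What bonds change in the step `C[C:3](C)=[CH:4][CH2:9][S@:5](C)=[N:6]C(=O)CC#N>>C[C:3](C)([CH:4]=[CH2:9])[N:6](C(=O)CC#N)[S:5]C`, and what barrier does the calculation give for it?

The bond C3-N6 has to be made and the bond C9-S5 has to be broken. The step drawn here, read from left to right, is a [2,3] rearrangement of an allyl sulfilimine to an N-allyl sulfenamide. In the reactant, S5 is a stereocentre as drawn and carries a methyl group, the allyl chain through C9, and a double bond to N6. N6 bears a cyanoacetyl group: a carbonyl carbon joined to a methylene group that carries the cyano group. The allyl chain runs from the methylene carbon C9 to C4, which carries one hydrogen, and on to C3, which carries two methyl groups. The new bond C3-N6 joins the nitrogen to the end of the chain remote from sulfur. In the same step, C3-C4 drops to a single bond and C4-C9 rises to a double bond. In the product, C3 carries N6 and a terminal vinyl group made of C4 and C9; N6 bears C3, S5 and the acyl group; S5 is joined to N6 by a single bond and has the methyl group as its one other substituent.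

Counted from the reactant at its lowest located minimum: electronic energies, gas phase, geometries from B3LYP-D3(BJ)/def2-SVP throughout. Between B3LYP-D3(BJ)/def2-SVP and ωB97M-V/def2-TZVP this step's barrier moves by +11.7 kcal/mol: from 14.7 kcal/mol to 26.4 kcal/mol. The moves of 70 steps computed alike in its class have the median +10.6 kcal/mol; between +9.0 kcal/mol and +12.0 kcal/mol fall eight of ten moves: this step lies inside that span. For a next step of this class computed alike, add the class's median to its barrier at B3LYP-D3(BJ)/def2-SVP and allow 1.6 kcal/mol either way for the barrier at ωB97M-V/def2-TZVP: of the steps counted, eight of ten or more bear that out. With nothing added this step's barriers at B3LYP-D3(BJ)/def2-SVP and at ωB97M-V/def2-TZVP lie 11.7 kcal/mol apart; once the median is added the distance is 1.1 kcal/mol (the sum: 25.3 kcal/mol): within the allowance. This step is itself among the 70 steps counted.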